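Where on the path from reactants to products does the transition state of `COC[S-:7].C[S:9][S:3]c1cccc(F)c1>>COC[S:7][S:9]C.Fc1cccc([S-:3])c1` lie, and how high does it stand above the complex of the two partners? The step drawn here, read from left to right, is a thiol-disulfide exchange, in which a thiolate attacks one sulfur of a disulfide and the other sulfur leaves as a thiolate. This calculation treats one thiolate anion and one disulfide in a continuum model of the solvent, with no explicit solvent molecule and with no thiol or added base. Here, partner A is `COC[S-:7]`, which bears S7, and partner B is `C[S:9][S:3]c1cccc(F)c1`, which bears S3 and S9. As drawn, S7 bears the formal negative charge and is joined to a methylene carbon, which also carries a methoxy group. S9 bears a methyl group. S3 stands on a benzene ring with a fluorine atom meta to the sulfur. The S7-S9 bond forms and the S9-S3 bond breaks, so S9 exchanges one sulfur neighbour for another and the formal negative charge passes from S7 to S3. Three questions stay open. How long are the two bonds at the saddle point, and how far has each come? Which partner gives electrons to which? What does it cost to bend each partner into shape, and what does their contact pay back? The geometry comes first. The saddle point has a single imaginary frequency of 96i cm-1. The optimised structure has S7-S9 at 2.74 Å and S9-S3 at 2.31 Å at the transition state. The two ends of the path supply the reference values, with an S9-S3 distance of 2.11 Å at the reactant end of the path and an S7-S9 distance of 2.10 Å at the product end of the path. Bond orders come next, and by bond order is meant the Wiberg bond order in the IAO basis, by charge the IAO charge, at B3LYP-D3(BJ)/ma-def2-SVP (with p functions on hydrogen). Across the two reacting bonds, the structure carries an S7-S9 bond order of 0.31 at the transition state and an S9-S3 bond order of 0.66. Counted as progress, S7-S9 has covered 27% of the way to its product bond order, and S9-S3 has covered 32% of the way to its product bond order. Where does that place the saddle point between reactant and product? The two forming and breaking bonds have made 30% of their change in bond order on average, and this is an early transition state. Which partner supplies the electrons? Partner A has given up 0.33 e of charge at the transition state, and partner B has taken up 0.33 e of charge at the transition state. The attacking sulfur has a charge of -0.82 e on S7 at the reactant end of the path and a charge of -0.59 e on S7 at the transition state. At the leaving sulfur, the path shows a charge of 0.03 e on S3 at the reactant end of the path and a charge of -0.19 e on S3 at the transition state. Energies are the remaining matter. The level is B3LYP-D3(BJ)/def2-TZVP//B3LYP-D3(BJ)/ma-def2-SVP (with p functions on hydrogen) in a conductor-like polarizable continuum model of water, the energies are given in electronic energy and a barrier is counted from the complex of the two partners, unless something else is named; the geometries were optimised in that medium too. Bending the two partners into shape comes at a cost: the electronic distortion energy of partner B at B3LYP-D3(BJ)/ma-def2-SVP (with p functions on hydrogen) in a conductor-like polarizable continuum model of water, 6.3 kcal/mol, is larger than that of partner A, 0.1 kcal/mol. Against this cost stands an electronic interaction energy of -9.2 kcal/mol between the two distorted partners at the transition state at B3LYP-D3(BJ)/ma-def2-SVP (with p functions on hydrogen) in a conductor-like polarizable continuum model of water. How high is the step, then? The calculation gives a barrier of 2.9 kcal/mol above the complex of the two partners, in electronic energy at B3LYP-D3(BJ)/def2-TZVP//B3LYP-D3(BJ)/ma-def2-SVP (with p functions on hydrogen) in a conductor-like polarizable continuum model of water. Where does the step end? The path closes with a reaction energy that comes to -8.9 kcal/mol between the minima at the two ends of the path, in electronic energy at B3LYP-D3(BJ)/def2-TZVP//B3LYP-D3(BJ)/ma-def2-SVP (with p functions on hydrogen) in a conductor-like polarizable continuum model of water.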